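Let us put the two partners on the board: `FC(F)[C:1]#[N+:3][S-:8]` and the aldehyde `CO[C@@H](C)[CH:5]=[O:9]`. In the left-hand partner, a difluoromethyl group stands on C1, C1 is triple-bonded to N3, and N3 carries a formal plus charge beside S8 with its formal minus charge. In the aldehyde, C5 is double-bonded to O9, and C5 is joined to a carbon that carries a methoxy group and a methyl group.

Now we look at the ends. C1 and S8 are the two ends of the chain, while C5 and O9 are the two ends of the carbonyl group. Two new bonds join end to end. That closes a five-membered ring, and there are two ways round to do it.

One way round joins C1 to O9 and S8 to C5, and we draw it like this: `FC(F)[C:1]#[N+:3][S-:8].CO[C@@H](C)[CH:5]=[O:9]>>CO[C@@H](C)[C@@H:5]1[S:8][N:3]=[C:1](C(F)F)[O:9]1`. Path 4 forms C1-O9 and S8-C5, and path 3, drawn from the mirror-image aldehyde `CO[C@H](C)[CH:5]=[O:9]`, forms the same two bonds, giving the diastereomeric product `CO[C@H](C)[C@H:5]1[O:9][C:1](C(F)F)=[N:3][S:8]1`. The other way round joins C1 to C5 and S8 to O9: `FC(F)[C:1]#[N+:3][S-:8].CO[C@@H](C)[CH:5]=[O:9]>>CO[C@@H](C)[C@H:5]1[C:1](C(F)F)=[N:3][S:8][O:9]1`. Path 1 forms C1-C5 and S8-O9, and path 2, drawn from that mirror-image aldehyde, forms the same two bonds, giving the diastereomeric product `CO[C@H](C)[C@@H]1OSN=C1C(F)F`. For both ways round, the hand drawn is arbitrary: either enantiomer of the aldehyde can take either path. For path 1 and for path 2 alike: this way round is one of two ways in which these two partners could add; calculation alone does not settle which way such partners take in an experiment.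

On all four paths the carbonyl bond C5-O9 drops to a single bond, and C1-N3, drawn triple in the left-hand partner, is drawn double in every product. That leaves us with three open questions. How far has each new bond come at the transition state? How high is each barrier? And what can we set beside the barriers that goes with them?

We begin with the forming bonds, and bond orders are Wiberg bond orders in the IAO basis, at B3LYP-D3(BJ)/def2-SVP. Take path 4: C1-O9 stands at 27% of its change in bond order at the transition state of path 4, and S8-C5 stands at 36% of its change in bond order. Its diastereomeric partner makes the same pair of bonds: C1-O9 stands at 27% of its change in bond order at the transition state of path 3, and S8-C5 stands at 38% of its change in bond order. Now we cross to the other way round, where C1-C5 stands at 44% of its change in bond order at the transition state of path 1, and S8-O9 stands at 31% of its change in bond order. On path 2, C1-C5 stands at 45% of its change in bond order at the transition state of path 2, and S8-O9 stands at 32% of its change in bond order. The transition state is early in all four paths.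

How high does each path go? The setting, unless another is named: electronic energy, ωB97M-V/def2-TZVP//B3LYP-D3(BJ)/def2-SVP, the gas phase; a barrier is measured from the separated molecules. Writing the four paths on the board, in rising order of the barrier in electronic energy above the separated molecules at ωB97M-V/def2-TZVP//B3LYP-D3(BJ)/def2-SVP in the gas phase: path 4, 1.0 kcal/mol, and path 3, 1.4 kcal/mol, about the same; path 2, 10.2 kcal/mol, and path 1, 10.6 kcal/mol, about the same. For the two paths that close the ring through C1-O9 and S8-C5, the barrier in electronic energy above the separated molecules at ωB97M-V/def2-TZVP//B3LYP-D3(BJ)/def2-SVP in the gas phase of path 4 and that of path 3 lie 0.4 kcal/mol apart, which counts as about the same. Path 4 and path 3 lie too close to name a winner. Set against path 1, the barrier in electronic energy above the separated molecules at ωB97M-V/def2-TZVP//B3LYP-D3(BJ)/def2-SVP in the gas phase of path 4 lies 9.6 kcal/mol below that of path 1. Set against path 2, the barrier in electronic energy above the separated molecules at ωB97M-V/def2-TZVP//B3LYP-D3(BJ)/def2-SVP in the gas phase of path 4 lies 9.2 kcal/mol below that of path 2.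

Now we move to the far side of each equation, the four products, where in rising order of the reaction energy in electronic energy between the separate, relaxed molecules of the two sides at ωB97M-V/def2-TZVP//B3LYP-D3(BJ)/def2-SVP in the gas phase: path 3, -49.1 kcal/mol, and path 4, -49.1 kcal/mol, about the same; path 2, -37.1 kcal/mol; path 1, -35.7 kcal/mol. Does the reaction energy go along with the barrier here?

Among the four paths, in every pair that differs in both, the lower barrier in electronic energy above the separated molecules at ωB97M-V/def2-TZVP//B3LYP-D3(BJ)/def2-SVP in the gas phase goes with the lower reaction energy between the separate, relaxed molecules of the two sides.

We go back to the four transition states. Path 4 shows a synchronicity of 0.85 at the transition state of path 4, and path 3 shows a synchronicity of 0.83 at the transition state of path 3. Path 1 shows a synchronicity of 0.82 at the transition state of path 1, and path 2 shows a synchronicity of 0.83 at the transition state of path 2. Path by path, on average the two forming bonds stand at 31% of their change in bond order at the transition state of path 4, and on average the two forming bonds stand at 32% of their change in bond order at the transition state of path 3. On the other pair, on average the two forming bonds stand at 37% of their change in bond order at the transition state of path 1, and on average the two forming bonds stand at 38% of their change in bond order at the transition state of path 2. Does the mean share of change in the forming bonds go along with the barrier?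

Among the four paths, in every pair that differs in both, the lower barrier in electronic energy above the separated molecules at ωB97M-V/def2-TZVP//B3LYP-D3(BJ)/def2-SVP in the gas phase goes with the smaller mean share of their change in bond order that the two forming bonds have made at the transition state; in one further pair the barrier differs though that share does not.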